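Student: How does this step run, `c1ccc(c(C)c1)C(Nc1c[n:3]c2n(c1=O)ccs2)=O.[CH3:7][Br:4]>>c12[n+:3]([CH3:7])cc(NC(=O)c3c(C)cccc3)c(=O)n2ccs1.[Br-:4]`?

Tutor: Begin with the groups around the reacting atoms. N3 is a ring nitrogen with two neighbours: a ring carbon that carries one hydrogen, and the carbon shared by both rings, which also carries the sulfur and the second ring nitrogen. Beyond the hydrogen-bearing carbon stands the carbon with the amide nitrogen on it, and that amide leads through its carbonyl to a benzene ring with a methyl group next to the junction. The ring with the ring carbonyl is six-membered, and the ring with the sulfur is five-membered. C7 is a methyl carbon with three hydrogens and Br4 on it.

As drawn, the step is an SN2 attack on an alkyl halide by a pyridine-type nitrogen.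

One bond forms, N3-C7, and one breaks, C7-Br4. In the product N3 carries a positive formal charge, and the bromine is a bromide anion. What do those two bonds look like at the transition state? Which partner gives up electrons? How large is the barrier?

Take the geometry now. The bromomethane has C7-Br4 at 1.94 Å at the path's start. The saddle point shows 1.88 Å for N3-C7 and 2.52 Å for C7-Br4 in the transition state. The computed structure has an angle N3-C7-Br4 of 178° at the saddle. The cation in the products has an N3-C7 length of 1.46 Å at the product end.

For the next numbers, bond orders (Wiberg) and charges were computed with GFN2-xTB. The saddle point has a bond order of 0.40 for N3-C7 at the saddle point and a bond order of 0.53 for C7-Br4.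

And the electrons? The substrate has given up charge at the transition state, and the bromomethane has taken up charge at the saddle point.

Now the height.

A neural network potential named OrbMol v2 produced both geometries and energies. One convention: the scale is gas-phase electronic energy, from the separate molecules, where nothing else is named. This step has a barrier that comes to 32.3 kcal/mol. The path started from a single initial conformer. The potential stands in for ωB97M-V with def2-TZVPD.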